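The bonds to be made and broken can be read off `CC(C)C/[C:1](=[CH:4]/[C:7](C)=[O:6])[CH3:3]>>CC(C)C[C:1](/[CH:4]=[C:7](/C)[OH:6])=[CH2:3]`: H3-O6 forms and H3-C3 breaks. One hydrogen, H3, has to pass from the methyl carbon C3 on C1 to the carbonyl oxygen O6 on C7. The drawn structures ask for more than that single transfer: C3-C1 rises to a double bond, C1-C4 drops to a single bond, C4-C7 rises to a double bond and C7-O6 drops to a single bond. The branched alkyl group on C1 and the methyl group on C7 keep their bonds as drawn. As drawn, from left to right, this step is a [1,5] sigmatropic shift of hydrogen from a methyl group, cis to the carbonyl group, to the oxygen of an enone or enal, giving a dienol.

A sceptic asks first what any barrier for this step rests on. The saddle point and the minima on both sides were optimised at B3LYP-D3(BJ)/def2-SVP, and every other level here is a single point on those geometries. What, then, has to be known? How high is the barrier at the level of the optimisation? What do the other levels give for this saddle point? How far apart do the numbers lie?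

Energies are given in electronic energy at B3LYP-D3(BJ)/def2-SVP in the gas phase and a barrier is counted from the reactant at its lowest located minimum, unless something else is named. For this step, the calculation arrives at a barrier that comes to 27.5 kcal/mol in electronic energy above the reactant at its lowest located minimum at B3LYP-D3(BJ)/def2-SVP in the gas phase. That number belongs to one level, and a careful reader asks for a second. A single point brings a barrier that comes to 29.7 kcal/mol in electronic energy above the reactant at its lowest located minimum at M06-2X/def2-TZVP//B3LYP-D3(BJ)/def2-SVP in the gas phase. The next single point brings a barrier that comes to 29.5 kcal/mol in electronic energy above the reactant at its lowest located minimum at ωB97X-D/def2-SVP//B3LYP-D3(BJ)/def2-SVP in the gas phase.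

The dienol has an energy of its own against the reactant, and it calls for the same scrutiny. What does each level say of the two ends of the step? At the level of the optimisation, the step comes with a 12.5 kcal/mol reaction energy in electronic energy between the reactant and the product, each at its lowest located minimum at B3LYP-D3(BJ)/def2-SVP in the gas phase. The first of the single points gives a 9.9 kcal/mol reaction energy in electronic energy between the reactant and the product, each at its lowest located minimum at M06-2X/def2-TZVP//B3LYP-D3(BJ)/def2-SVP in the gas phase. The second gives a 13.2 kcal/mol reaction energy in electronic energy between the reactant and the product, each at its lowest located minimum at ωB97X-D/def2-SVP//B3LYP-D3(BJ)/def2-SVP in the gas phase.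

One question remains open: what lies between each single-point barrier and the barrier at the level of the optimisation? Each level has to be held against that reference on its own. Set against B3LYP-D3(BJ)/def2-SVP, M06-2X/def2-TZVP//B3LYP-D3(BJ)/def2-SVP raises the barrier, counted from the reactant at its lowest located minimum, by 2.2 kcal/mol; both barriers are in electronic energy in the gas phase. The other single point now faces the same reference. Set against B3LYP-D3(BJ)/def2-SVP, ωB97X-D/def2-SVP//B3LYP-D3(BJ)/def2-SVP raises the barrier, counted from the reactant at its lowest located minimum, by 2.0 kcal/mol; both barriers are in electronic energy in the gas phase.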